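Question: which bonds change in `C=[C:8]1[CH-:3][C@@H:9](C)[N+:2]1(N)N>>C=[C:8](/[CH:3]=[CH:9]\C)[N:2](N)N`, and how high is the barrier of this step? On the reactant as drawn, N2 carries a formal positive charge and two amino groups, C3 carries a formal negative charge and one hydrogen, C9 carries a methyl group and one hydrogen, and C8, bonded to both N2 and C3, carries a methylene end through a double bond. The class of this step gathers steps that start from one molecule, drawn from a public data set and recomputed at one level, in each of which, as here, a carbon-nitrogen bond breaks and a carbon-carbon single bond becomes a double bond. The sorting looks at the changing bonds and at which of them share an atom, at nothing beyond in the molecule; the members hold up to 10 non-hydrogen atoms. The reactant is a four-membered ring of N2, C8, C3 and C9, and C9 is its stereocentre. The formally charged atoms N2 and C3 are both ring members, and they are bonded to C9 from its two sides. N2-C9 breaks, and the ring opens between the charged nitrogen and the carbon that bears the methyl group. C3-C9 rises to a double bond. The product `C=[C:8](/[CH:3]=[CH:9]\C)[N:2](N)N` is an open chain with no formal charge. Its new bond is the double bond between C3 and C9; C3 bears one hydrogen and C8 across single bonds, C9 bears one hydrogen and the methyl group and is no stereocentre any more, and N2 is a neutral nitrogen bearing C8 and the two amino groups. One level throughout, B3LYP-D3(BJ)/def2-SVP, gas phase, geometries and harmonic frequencies included; in this class one molecule passes through the saddle point; each barrier is taken from the minimum at the reactant end of the path. A barrier with zero-point energy is the electronic barrier plus the change in the energy that vibrations retain at absolute zero. This step's barrier: 10.1 kcal/mol in electronic energy, 8.9 kcal/mol with zero-point energy; the correction is -1.2 kcal/mol. 74 steps counted for the class: a median correction of -1.1 kcal/mol, four in five between -1.4 kcal/mol and -0.7 kcal/mol; this step's correction lies inside that range. To estimate a further step of this class, take 1.1 kcal/mol off its electronic barrier and expect to be within 0.4 kcal/mol, as for at least four in five counted steps. 10.1 kcal/mol less 1.1 kcal/mol leaves 9.0 kcal/mol; computed: 8.9 kcal/mol; the gap, 0.1 kcal/mol, lies inside the margin.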